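`C[C@@H:7]1[CH:8]=[CH:5][CH2:1][O:2][S@:3]1=O>>C/[CH:7]=[CH:8]/[CH:5]=[CH2:1].O=[S:3]=[O:2]`

`CC(=O)c1ccc([C@H:7]2[CH:8]=[CH:5][CH2:1][O:2][S@@:3]2=O)cc1>>CC(=O)c1ccc(/[CH:7]=[CH:8]/[CH:5]=[CH2:1])cc1.O=[S:3]=[O:2]`

As drawn, from left to right, either reaction is a retro-hetero-Diels-Alder loss of sulfur dioxide from a sultine to a diene.

The ring is the same in the methyl member and the 4-acetylphenyl member: six atoms, running C7, C8, C5, C1, O2, S3 and back to C7. S3 is the sulfur of the sultine; it is bonded to C7 and O2 in the ring and carries one further oxygen outside it, drawn with a double bond. C8 and C5 are the two alkene carbons, C1 is a methylene next to the ring oxygen O2, and C7 is a ring carbon with one hydrogen, standing between the alkene and the sulfur. Two bonds break in each reaction, C7-S3 and C1-O2, and no new bond joins two atoms that were apart. The ring opens at both places and comes apart into two molecules. In the carbon chain, C7-C8 rises to a double bond, C5-C1 rises to a double bond, and C8-C5 drops to a single bond. At the sulfur, O2-S3 rises to a double bond. The one change between the two reactions is the group on C7. In the methyl member that group is a methyl; in the 4-acetylphenyl member it is a benzene ring with an acetyl group at the position opposite C7. In both, the group sits directly on C7, an atom of a breaking bond. The products are sulfur dioxide, made of S3, O2 and the outside oxygen, and a diene running from C7 to C1, with the changed group on its end carbon C7.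

Both members' barriers are counted from the reactant at its lowest located minimum; at 1.0 kcal/mol or less a gap counts as too close to call; no structure is optimised anew for either level: the geometries are those of B3LYP-D3(BJ)/def2-SVP; the barriers are given in electronic energy, in the gas phase. The methyl member comes to a barrier of 20.7 kcal/mol at B3LYP-D3(BJ)/def2-SVP, the 4-acetylphenyl member to one of 17.3 kcal/mol: the two lie 3.4 kcal/mol apart, and the 4-acetylphenyl member has the lower barrier. At ωB97M-V/def2-TZVP the calculation gives 26.6 kcal/mol for the methyl member and 25.4 kcal/mol for the 4-acetylphenyl member: the two lie 1.2 kcal/mol apart, and the 4-acetylphenyl member has the lower barrier. Set against B3LYP-D3(BJ)/def2-SVP, ωB97M-V/def2-TZVP moves the methyl member's barrier by +5.9 kcal/mol and the 4-acetylphenyl member's by +8.1 kcal/mol: the gap (the 4-acetylphenyl member's barrier less the methyl member's) goes from -3.4 kcal/mol to -1.2 kcal/mol and so moves by 2.2 kcal/mol. Over 240 counted pairs, made of 221 reactions of this class, a gap moves by 0.4 kcal/mol in the median where a barrier moves by 5.6 kcal/mol (sizes alone), and by 1.2 kcal/mol or less in eight pairs of ten; counted over the 117 pairs whose gap is called at B3LYP-D3(BJ)/def2-SVP: the same order at ωB97M-V/def2-TZVP in 87, the other order in 1, too close to call in 29; this pair is one of those counted. Should a further pair of this class come up, what the gap is at B3LYP-D3(BJ)/def2-SVP serves as the estimate at ωB97M-V/def2-TZVP, and eight of ten stay within 1.2 kcal/mol of that; the barriers themselves move at least twice as far: 5.6 kcal/mol in the median against 0.4 kcal/mol; the 1.2 kcal/mol comes from the spread of the gaps' moves and says nothing of the error of either level. This pair's own move of the gap, 2.2 kcal/mol, lies beyond the 1.2 kcal/mol that covers eight cases of ten; and the order stands: the lower barrier is the 4-acetylphenyl member's at B3LYP-D3(BJ)/def2-SVP and at ωB97M-V/def2-TZVP.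

How often such an estimate holds was counted on some computed cases of the class; for further cases it may hold less often.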